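I start with the drawn reactant, `C#[C:1][C:7](N)(C=C)[C-:4]=[NH2+:8]`. C7 is a saturated carbon with four partners: the ethynyl carbon C1, an amino group, a vinyl group and C4. C4 carries a formal negative charge and is drawn with a double bond to N8, which carries the formal positive charge. C4 has nothing else on it.

Now the product, `C#[C:1]/[C:4]([NH2:8])=[C:7](\N)C=C`. The ethynyl group sits on C4. I commit to that: C7-C1 breaks and C4-C1 forms. The alkynyl carbon moves from one carbon to its neighbour. In the drawing, C4-N8 drops to a single bond. Likewise, C7-C4 rises to a double bond. The formal charges are gone, and the product is a neutral diamino alkene flanked by the ethynyl and vinyl groups.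

What does the saddle point look like? C1, C7 and C4 form a three-membered ring there, and C4-N8 changes outside that ring.

Now I need an energy, and an energy needs a convention. Here, barriers are counted from the minimum at the reactant end of the path; unless something else is named they are given in electronic energy, in the gas phase, at B3LYP-D3(BJ)/def2-SVP. The saddle point and the minima on both sides were optimised at that level; every other level is a single point on those structures.

How far does the barrier differ once the level is exchanged? I begin by switching off the dispersion correction: at B3LYP-D3(BJ)/def2-SVP, in electronic energy, the D3(BJ) dispersion term moves the barrier, counted from the minimum at the reactant end of the path, by 0.5 kcal/mol, which counts as about the same.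

Next level. The calculation finds that going from B3LYP-D3(BJ)/def2-SVP to M06-2X/def2-TZVP//B3LYP-D3(BJ)/def2-SVP, in electronic energy in the gas phase, raises the barrier, counted from the minimum at the reactant end of the path, by 3.8 kcal/mol.

And the last one: going from B3LYP-D3(BJ)/def2-SVP to ωB97M-V/def2-TZVP//B3LYP-D3(BJ)/def2-SVP, in electronic energy in the gas phase, raises the barrier, counted from the minimum at the reactant end of the path, by 6.5 kcal/mol.

Those are the shifts. How high is the barrier itself at each level? In the same order, keeping the structures of the saddle point and of the minima on both sides as B3LYP-D3(BJ)/def2-SVP gave them, the barrier in electronic energy above the minimum at the reactant end of the path in the gas phase is 20.2 kcal/mol at B3LYP-D3(BJ)/def2-SVP, 19.7 kcal/mol at B3LYP/def2-SVP, 23.9 kcal/mol at M06-2X/def2-TZVP and 26.7 kcal/mol at ωB97M-V/def2-TZVP.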